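Two reactions to keep apart. The ethoxycarbonyl member, as drawn: `O=c1o[cH:5][cH:4][cH:6][cH:9]1.CCOC(=O)/[CH:3]=[CH:7]/C>>CCOC(=O)[C@@H:3]1[C@H:9]2C(=O)O[C@H:5]([CH:4]=[CH:6]2)[C@H:7]1C`. The methyl member, as drawn: `O=c1o[cH:5][cH:4][cH:6][cH:9]1.C/[CH:3]=[CH:7]/C>>C[C@@H:3]1[C@H:9]2C(=O)O[C@H:5]([CH:4]=[CH:6]2)[C@H:7]1C`.

Taken from left to right as drawn, the one reaction is a Diels-Alder reaction of a 2-pyrone with an alkene and so is the other.

Same in both: the pyrone on the left-hand side, a six-membered ring of five carbons and one oxygen. The ring carbonyl carbon is bonded to the ring oxygen and to C9, and C5 is bonded to the ring oxygen. The remaining ring carbons go in the sequence C5, C4, C6, C9, with double bonds C4-C5 and C9-C6. Beside the pyrone stands an open-chain alkene with the double bond C3-C7, and C7 carries a methyl group in both members.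

The right-hand side of each reaction is one bridged bicyclic molecule. For both members, two bonds form, C9-C3 and C5-C7, and they close a new six-membered carbon ring: C3, C9, C6, C4, C5, C7. The carbonyl carbon and the ring oxygen now bridge C9 and C5. No pair of bonded atoms comes apart: C3-C7, C4-C5 and C9-C6 each drop to a single bond, and C6-C4 rises to a double bond.

The one group that is changed sits on C3. In the ethoxycarbonyl member C3 carries an ethoxycarbonyl group, in the methyl member a methyl group. C3 is one of the atoms whose bonds change, so the group stands directly on such an atom on both sides: on the left-hand side on an alkene carbon, on the right-hand side on a ring carbon bonded to C9 and C7.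

One definition serves both members: right-hand side less left-hand side, taken between the separate, relaxed molecules of the two sides; reaction energies are ranked with their signs, the more negative being the lower, and not ranked at 1.0 kcal/mol or less apart; the same structures, optimised at B3LYP-D3(BJ)/def2-SVP, are used for both kinds of energy, and the harmonic frequencies come from that level; the level B3LYP-D3(BJ)/def2-SVP and the gas phase are common to the four reaction energies; a molecule's zero-point-corrected energy takes in, beside the electronic energy, the energy that its harmonic vibrations keep at absolute zero.

In electronic energy the ethoxycarbonyl member shows a reaction energy of -23.5 kcal/mol, the methyl member one of -25.1 kcal/mol: the methyl member is lower in reaction energy by 1.6 kcal/mol.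

In the zero-point-corrected energy, -19.0 kcal/mol is computed as the reaction energy of the ethoxycarbonyl member, -20.0 kcal/mol as that of the methyl member: a difference of 1.0 kcal/mol, too close to call.

The methyl member's reaction energy less the ethoxycarbonyl member's equals the energy of an exchange on paper, in which the methyl member's reaction runs forwards and the ethoxycarbonyl member's backwards.

The shifts from electronic energy to the zero-point-corrected energy are +4.5 kcal/mol (the ethoxycarbonyl member) and +5.1 kcal/mol (the methyl member): the difference goes from -1.6 kcal/mol to -1.0 kcal/mol, a change of 0.6 kcal/mol.

From 125 reactions of this class 178 pairs were formed and counted: this change of the kind of energy shifts a reaction energy by 4.7 kcal/mol and the difference within a pair by 0.1 kcal/mol, median sizes; in eight pairs out of ten the difference changes by at most 0.3 kcal/mol; a lower member can be named in electronic energy in 124 pairs: in the zero-point-corrected energy the same member is lower in 115, the other in none, and the call is too close in 9; this pair was itself counted.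

Given a further pair from this class, no correction is applied: the difference in electronic energy is taken over in the zero-point-corrected energy, and eight times out of ten that misses by 0.3 kcal/mol or less; of the 124 ranked pairs the ranking survives in 115; one reaction energy alone shifts by 4.7 kcal/mol in the median, at least double the 0.1 kcal/mol of a difference; what is measured is the change of the kind of energy, not the error of the harmonic treatment.

The rule, applied to this pair, misses by 0.6 kcal/mol, outside the 0.3 kcal/mol allowed; the methyl member lies lower in electronic energy, while in the zero-point-corrected energy no lower member can be named.

How often such an estimate holds was counted on some computed cases of the class; for further cases it may hold less often.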